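`C[CH:3](CN)[C:1]#[N:2]`

Two bonds to deal with. C3-C1 breaks. C3-N2 forms. That is the whole bookkeeping of `C[CH:3](CN)[C:1]#[N:2]>>C[CH:3](CN)[N+:2]#[C-:1]`.

I look at the reactant, `C[CH:3]([C:1]#[N:2])CN`. C3 carries a methyl group, an aminomethyl group and the cyano group, which is attached through C1. In the product, `[C-:1]#[N+:2][CH:3](C)CN`, the same two-atom unit hangs on C3 through N2. N2 now bears the formal positive charge and C1 the formal negative one. The triple bond between C1 and N2 is drawn triple on both sides, so I leave it alone. The methyl group and the aminomethyl group are spectators in the drawing. The unit made of C1 and N2 swaps its point of attachment on C3, all in the same step.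

The saddle point and the minima on both sides of it were optimised at B3LYP-D3(BJ)/def2-SVP in the gas phase. Every other level is a single point on those structures.

What do I want to know? How high is the barrier at the level that found the structures? What do the other two levels give for the same climb? Which way does each of them shift it, and by how much?

I need a convention before any energy: energies are given in electronic energy at B3LYP-D3(BJ)/def2-SVP in the gas phase, unless something else is named, and a barrier is counted from the minimum at the reactant end of the path.

Now the barriers, with the geometry's own level in front. For this swap on C3, the barrier in electronic energy above the minimum at the reactant end of the path in the gas phase, always with the saddle point and the minima on both sides as optimised at B3LYP-D3(BJ)/def2-SVP, comes to 62.1 kcal/mol at B3LYP-D3(BJ)/def2-SVP, 62.6 kcal/mol at B3LYP/def2-SVP and 58.0 kcal/mol at M06-2X/def2-TZVP.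

Next the reaction energies, in the same order of levels. The calculation finds a reaction energy in electronic energy between the minima at the two ends of the path at B3LYP-D3(BJ)/def2-SVP in the gas phase that comes to 18.2 kcal/mol. With the dispersion term left off, I get a reaction energy in electronic energy between the minima at the two ends of the path at B3LYP/def2-SVP//B3LYP-D3(BJ)/def2-SVP in the gas phase that comes to 18.5 kcal/mol. The third level yields a reaction energy in electronic energy between the minima at the two ends of the path at M06-2X/def2-TZVP//B3LYP-D3(BJ)/def2-SVP in the gas phase that comes to 18.5 kcal/mol.

Now the shifts of the barrier. Set against B3LYP-D3(BJ)/def2-SVP, B3LYP/def2-SVP//B3LYP-D3(BJ)/def2-SVP moves the barrier, counted from the minimum at the reactant end of the path, by 0.5 kcal/mol, which counts as about the same, both in electronic energy in the gas phase. Set against B3LYP-D3(BJ)/def2-SVP, M06-2X/def2-TZVP//B3LYP-D3(BJ)/def2-SVP lowers the barrier, counted from the minimum at the reactant end of the path, by 4.1 kcal/mol, both in electronic energy in the gas phase.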